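`C[C:7]1(C)[CH:9]=[CH:1][CH:3]=[C:5](c2ccc(F)cc2)[S:8]1`

Two methyl groups on C7 and a para-fluorophenyl group on C5: those are the groups you can read off at the reacting atoms of `C[C:7]1(C)[CH:9]=[CH:1][CH:3]=[C:5](c2ccc(F)cc2)[S:8]1>>C[C:7](C)=[CH:9]/[CH:1]=[CH:3]\[C:5](c1ccc(F)cc1)=[S:8]`. As drawn, from left to right, this step is a six-electron ring opening of a 2H-thiopyran, in which the bond from sulfur to the saturated ring carbon breaks, to an open-chain thiocarbonyl compound with a cis middle double bond.

What is the molecule on the left? It is a ring of six atoms, five carbons and one sulfur, with two double bonds drawn in it. In that ring, S8 has two neighbours, C7 and C5. C7 is also bonded to C9, and C5 is also bonded to C3. C9, C1 and C3 each carry one hydrogen. The double bonds C9-C1 and C3-C5 are joined through the single bond C1-C3.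

And the molecule on the right? You now have a chain running C7, C9, C1, C3, C5, S8, with three double bonds drawn along it and S8 at its end, bonded to C5 alone.

Which bond is gone? S8-C7 breaks. Which bonds are new? Look for a pair of atoms joined on the right and unjoined on the left, and you find none: each link of the chain is already a link of the ring.

What differs, then, is where the double bonds are drawn. C7-C9, C1-C3 and S8-C5 each rise to a double bond. C9-C1 and C3-C5 each drop to a single bond. On the right, C7 has three neighbours, its two methyl carbons and C9, and C5 has three too: C3, S8 and the aryl carbon.

The two levels differ in how the energy is computed, not in the structures: the geometries are those of B3LYP-D3(BJ)/def2-SVP; all energies are electronic energies in the gas phase; by reaction energy is meant the difference between the reactant and the product, each at its lowest located minimum. This step's reaction energy is 18.4 kcal/mol at M06-2X/def2-TZVP and 19.8 kcal/mol at ωB97M-V/def2-TZVP, a shift of +1.4 kcal/mol. Within the class, over 290 counted steps, shifts run from +0.8 kcal/mol to +1.7 kcal/mol in eight cases of ten, with a median of +1.4 kcal/mol; this step is among those counted and lies inside that span. As to a further step of the class, add 1.4 kcal/mol to its reaction energy at M06-2X/def2-TZVP to estimate the one at ωB97M-V/def2-TZVP; 0.6 kcal/mol is the margin, as far as that span reaches from the median; such a margin covers the move from one level to the other and says nothing of the error left at the second. Worked on this step, 18.4 kcal/mol plus 1.4 kcal/mol makes 19.8 kcal/mol: the value at ωB97M-V/def2-TZVP, to the tenth.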